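`COC(=O)[c:8]1c(=O)o[cH:7][cH:3][cH:2]1.C/[CH:6]=[CH:4]/Br`

I read the drawing. C8 carries the ester group and is bonded to the lactone carbonyl carbon. C7 carries one hydrogen and is bonded to the ring oxygen. C2 and C3 link C8 to C7 along the other side of the ring. On the alkene, C6 carries the methyl group and C4 carries the bromine. I write the step down: `COC(=O)[c:8]1c(=O)o[cH:7][cH:3][cH:2]1.C/[CH:6]=[CH:4]/Br>>COC(=O)[C@:8]12C(=O)O[C@H:7]([CH:3]=[CH:2]1)[C@@H:6](C)[C@@H:4]2Br`. As drawn, from left to right, this step is a Diels-Alder reaction of a 2-pyrone with an alkene.

Now I name what changes. C8-C4 forms. C7-C6 forms. C4-C6 drops to a single bond. C2-C3 rises to a double bond. That much I can commit to from the drawing alone.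

Next I set down what a forecaster made of these structures. The forecaster expected one stage through a single transition state. The forecaster mistook C8 for the electrophilic end because of the ester group and the lactone carbonyl, which in fact make the far end, C7, the electrophilic one. It reasoned that the ring oxygen would push electron density onto C7, which is probably mistaken too, as that oxygen's π donation enriches C3 and C8 instead. It reasoned that the methyl group on C6 would make C4 the richer end of the alkene. It concluded that C8-C4 would change before C7-C6. The forecaster thought that losing the stabilization of the pyrone ring would cost energy. It thought that the ends it took to be matched would moderate the barrier. It judged that the transition state would be central.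

Now I turn to the calculation. Energies are given in electronic energy at B3LYP-D3(BJ)/def2-SVP in the gas phase, unless something else is named, and a barrier is counted from the complex of the two partners. The bond orders are of Wiberg's kind, in the IAO basis and the charges are IAO charges.

How many stages does the path have? The blind forecast that the path would run in one stage holds: the path runs in one stage.

Where does the transition state lie? The transition state lies at 46% of the stretch of the path in which the bonds change. There I watch C8-C4 and C7-C6: at 46% of the stretch of the path in which the bonds change the electronic energy at B3LYP-D3(BJ)/def2-SVP in the gas phase is 25.9 kcal/mol above the complex of the two partners, with C8-C4 at 2.32 Å (bond order 0.33), C7-C6 at 2.08 Å (0.46).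

I want the height of that point. The calculation has a barrier of 27.8 kcal/mol in electronic energy above the complex of the two partners at ωB97M-V/def2-TZVP//B3LYP-D3(BJ)/def2-SVP in the gas phase. The geometry's own level gives a barrier of 25.9 kcal/mol in electronic energy above the complex of the two partners at B3LYP-D3(BJ)/def2-SVP in the gas phase. The blind forecast of 22.0 kcal/mol for the barrier in electronic energy above the complex of the two partners at B3LYP-D3(BJ)/def2-SVP in the gas phase lies 3.9 kcal/mol under the calculated value.

As for the position, the blind forecast that the transition state would be central holds: judged by how far the bond changes have come at the transition state, 41% on average (under 40% early, over 60% late), the transition state is central; the per cent of the stretch says where it lies on the way, which is another measure.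

Do the two new bonds change together or one after the other? The blind forecast that C8-C4 would change before C7-C6 along the path has the numbers leaning against it: they put C7-C6 ahead, though not by enough on every measure for a firm call.

I move on along the path. I check C8-C4 and C7-C6 once more: at 75% of the stretch of the path in which the bonds change the electronic energy at B3LYP-D3(BJ)/def2-SVP in the gas phase is 11.0 kcal/mol above the complex of the two partners, with C8-C4 at 2.06 Å (bond order 0.67), C7-C6 at 1.71 Å (0.85). At 75% of that stretch the path is not yet at its end: the energy there lies 27.7 kcal/mol above the minimum at the product end of the path. For the whole step I take a reaction energy of -16.7 kcal/mol in electronic energy between the minima at the two ends of the path at B3LYP-D3(BJ)/def2-SVP in the gas phase. This step's reaction energy is better taken from ωB97M-V/def2-TZVP, which on the same geometries gives -24.6 kcal/mol.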